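What happens to the ring in `C[C@@H:9]1[CH:3]=[C:2](Oc2ccccc2)[CH2:4][S:5]1(=O)=O>>C/[CH:9]=[CH:3]/[C:2](Oc1ccccc1)=[CH2:4].O=[S:5]=O`, and how high is the barrier on the way there?

Two bonds have to break, C9-S5 and C4-S5, and both of them end on the same atom, S5. No new connection appears anywhere: every pair of atoms bonded in the products is already bonded in the reactant. This step is a matter of taking one atom out of a ring and reshuffling the bonds that remain.

Walk round the ring of `C[C@@H:9]1[CH:3]=[C:2](Oc2ccccc2)[CH2:4][S:5]1(=O)=O`: S5, C9, C3, C2, C4 and back to S5, five atoms in all. C9 carries the methyl group and one hydrogen. C3 carries one hydrogen and is joined by the ring's only carbon-carbon double bond to C2, which carries the phenoxy group through its oxygen. C4 is a methylene group between C2 and S5. S5 carries two oxygens by double bonds, and neither of them is touched in this step. The sulfur leaves with both of them as sulfur dioxide, `O=S=O`.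

Now the four carbons. Taking S5 away leaves C9 and C4 each one bond short, at the two ends of the chain C9, C3, C2, C4. The chain answers with a shift of its double bonds. C9-C3 rises to a double bond, C2-C4 rises to a double bond, and C3-C2 drops to a single bond. Count the double bonds along that chain: one in the ring, two in the product. That product is the diene `[CH2:4]=[C:2](/[CH:3]=[CH:9]/C)Oc1ccccc1`, with the methyl group on C9, the phenoxy group still on C2 and a methylene end at C4. The stereocentre at C9 in the reactant is gone in the product, where C9 is one end of a double bond drawn trans. One molecule has become two.

That leaves the height of the barrier. Each number in a solvent rests on single points at the gas-phase geometries, in electronic energy at B3LYP-D3(BJ)/def2-SVP, and is set against the gas phase; the barrier is counted from the minimum at the reactant end of the path; up to 0.5 kcal/mol counts as about the same. The calculation finds a barrier of 17.1 kcal/mol in the gas phase for this step. In the conductor-like model acetonitrile lowers the barrier by 0.2 kcal/mol and toluene leaves it unchanged to the tenth of a kcal/mol: both count as about the same as in the gas phase. In SMD acetonitrile lowers the barrier by 0.2 kcal/mol and toluene lowers it by 0.1 kcal/mol: both count as about the same as in the gas phase. The conductor-like model and SMD lie within 0.5 kcal/mol of each other in the barrier, for each solvent. By charge is meant the IAO charge. The labelled atoms are the ring's four carbons C9, C3, C2 and C4 and its sulfur S5, and at them C9-S5 and C4-S5 break, C9-C3 rises to a double bond, C2-C4 rises to a double bond and C3-C2 drops to a single bond. At the transition state the labelled atoms bear 0.52 e less charge, signs aside, than at the reactant end of the path. In every 100 steps computed alike whose labelled atoms bear over 0.10 e less charge, signs aside, at the transition state, acetonitrile in the conductor-like model lowers the barrier in 31, raises it in 34 and leaves it about the same in 35: this step belongs to the 35 with about the same barrier; in SMD acetonitrile leaves this step's barrier about the same. B3LYP-D3(BJ)/def2-SVP puts this step's gas-phase barrier too low: on the same geometries ωB97M-V/def2-TZVP gives 30.5 kcal/mol.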